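Reading the groups off the drawing, `c1coc(C[CH:4]=[O+:9][BH3-:6])c1>>c1coc(C[CH2:4][O:9][BH2:6])c1`: C4 is the carbonyl carbon of an aldehyde, carrying one hydrogen of its own and a methylene group. O9 is the carbonyl oxygen, and it is bonded to B6, a boron with three hydrogens, H6 among them. Formal charges as drawn: plus on O9, minus on B6. The methylene group joins C4 to a furan ring. Note for later: that ring has five atoms, and the methylene group is attached to the ring carbon next to the ring oxygen. Now the change itself. H6 moves from boron to carbon: B6-H6 breaks and H6-C4 forms, and C4-O9 drops to a single bond. What is new in the product: C4 now bears two hydrogens, B6 bears two hydrogens, and the formal charges on O9 and B6 are gone.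

This reaction's class has a card (a summary in numbers, counted over reactions of one class), which rests on 44 reactions of our own computing; each is, as drawn, a hydride shift from boron to carbon in the Lewis adduct of a borane and a carbonyl compound; these reactions all start from the adduct of an aldehyde whose formyl group stands on a CH2 group, and borane or dimethylborane, and have their barrier counted from that adduct, not from the free reactants. The level is ωB97M-V/def2-TZVP//B3LYP-D3(BJ)/def2-SVP in the gas phase, the energies are electronic, and a barrier counts from the minimum at the reactant end of the path. The barriers on the card centre on a median of 12.6 kcal/mol and, for eight of ten, stay between 9.7 kcal/mol and 14.0 kcal/mol. As an estimate for a member left out, the median of the others has a mean absolute error of 1.6 kcal/mol; for 73% of the members it lies within two kcal/mol. The card's estimate for this reaction, made without it, comes to 12.5 kcal/mol. For this reaction the calculation gives a barrier of 13.4 kcal/mol. Held against the range that eight in ten of the card's barriers fill, this barrier lies inside it. The estimate missed by 0.9 kcal/mol, too low; that is smaller than the card's mean error of 1.6 kcal/mol. At the saddle point, eight of ten of the card's reactions show H6-C4 at 1.92 Å to 2.12 Å; estimate 2.03 Å, calculation 2.12 Å; eight of ten of the card's reactions show B6-H6 at 1.24 Å to 1.26 Å; estimate 1.25 Å, calculation 1.24 Å.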